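`O=[C:2]1[CH2:6][CH2:3][N:9]1c1ccncc1>>O=[C:2]=[N:9]c1ccncc1.[CH2:6]=[CH2:3]`

`CC[N:9]1[CH2:3][CH2:6][C:2]1=O>>CC[N:9]=[C:2]=O.[CH2:3]=[CH2:6]`

Each of the two reactions drawn here, read from left to right, is a [2+2] cycloreversion of a beta-lactam to an alkene and an isocyanate.

Same skeleton and same bond changes in the 4-pyridyl member and the ethyl member. Each reactant is a beta-lactam: a four-membered ring of one nitrogen and three carbons, one of those carbons carrying the carbonyl oxygen. Labels going round the ring: N9, C2 (the carbonyl carbon), C6, C3, back to N9. C6 and C3 are both methylene carbons. Two ring bonds break: C6-C2 and C3-N9. C6-C3 rises to a double bond, and N9-C2 rises to a double bond. The oxygen stays on C2 throughout. One product is ethene, made of C6 and C3. The other is the isocyanate, with N9, C2 and the oxygen in a chain. The one thing that differs is the group on N9, and it sits directly on a reacting atom, at one end of the breaking C3-N9. In the 4-pyridyl member that group is a pyridine ring, attached through the carbon opposite its ring nitrogen. In the ethyl member it is a two-carbon chain, attached through its methylene end. Each group stays on N9 in the product: 4-pyridyl isocyanate from the 4-pyridyl member, ethyl isocyanate from the ethyl member.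

The kind of energy and the level stay the same throughout: electronic energy, at B3LYP-D3(BJ)/def2-SVP; one set of geometries, from the gas phase, serves both media; no lower barrier is named where the two lie within 1.0 kcal/mol; either member's barrier starts from the reactant at its lowest located minimum.

In the gas phase the calculation gives 58.2 kcal/mol for the 4-pyridyl member and 58.6 kcal/mol for the ethyl member; the gap, 0.4 kcal/mol, is too close to call.

For the 4-pyridyl member the barrier in a conductor-like polarizable continuum model of toluene is 58.3 kcal/mol, for the ethyl member it is 59.4 kcal/mol: the 4-pyridyl member has the lower barrier, by 1.1 kcal/mol.

Going from the gas phase to the conductor-like model of toluene, the barrier of the 4-pyridyl member moves by +0.1 kcal/mol, that of the ethyl member by +0.8 kcal/mol; taken as the ethyl member's barrier less the 4-pyridyl member's, the gap is +0.4 kcal/mol in the gas phase and +1.1 kcal/mol in the conductor-like model of toluene, a move of 0.7 kcal/mol.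

Across 41 counted pairs of 32 reactions in this class, 0.4 kcal/mol is the median size of a barrier's move and 0.5 kcal/mol that of a gap's; eight of ten gaps move by 0.7 kcal/mol or less; of the 12 pairs with a called gap in the gas phase the order is the same in the conductor-like model of toluene for 12, the other way round for none and too close to call for none; the class's count takes in this pair too.

With a further pair of the class in view, the gap in the conductor-like model of toluene is usually found within 0.7 kcal/mol of the gap in the gas phase; a barrier by itself moves by 0.4 kcal/mol in the median, no further than a gap (0.5 kcal/mol); what is counted is what the change of medium does to a pair's gap, not the error of the continuum model.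

For this pair the gap's move is 0.7 kcal/mol: within the 0.7 kcal/mol that covers eight cases of ten; in the gas phase the two are too close to call; in the conductor-like model of toluene the 4-pyridyl member has the lower barrier.

How often such an estimate holds was counted on some computed cases of the class; for further cases it may hold less often.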